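Both paths in this case begin from one molecule, `O=[C:7]1[CH2:2][C@H:3](c2ccc(C(F)(F)F)cc2)[O:4]1`, and both take apart the same four-membered ring. The ring atoms are C7, the carbonyl carbon; C2, a methylene carbon; C3, which carries one hydrogen and the aryl ring with its trifluoromethyl group; and O4, the ring oxygen. On both paths the ring is cut at two of its four bonds and two separate molecules emerge. The carbonyl oxygen stays on C7 throughout, and the aryl ring stays on C3. No bond inside the aryl ring or the trifluoromethyl group changes on either path. What differs is which pair of ring bonds is cut.

One pair gives the loss of a ketene, `O=[C:7]1[CH2:2][C@H:3](c2ccc(C(F)(F)F)cc2)[O:4]1>>O=[C:7]=[CH2:2].FC(F)(F)c1ccc([CH:3]=[O:4])cc1`. Here C2-C3 and O4-C7 break, while C2-C7 rises to a double bond and C3-O4 rises to a double bond. C2 and C7 depart as the ketene `C=C=O`, and C3 and O4 remain with the aryl ring as the aldehyde `O=Cc1ccc(C(F)(F)F)cc1`. The other pair gives the loss of carbon dioxide, `O=[C:7]1[CH2:2][C@H:3](c2ccc(C(F)(F)F)cc2)[O:4]1>>O=[C:7]=[O:4].FC(F)(F)c1ccc([CH:3]=[CH2:2])cc1`. Here C2-C7 and C3-O4 break, while C2-C3 rises to a double bond and O4-C7 rises to a double bond. C7 and O4 depart as carbon dioxide, `O=C=O`, and C2 and C3 remain with the aryl ring as the alkene `C=Cc1ccc(C(F)(F)F)cc1`. Each bond that breaks on one path rises to a double bond on the other. Two questions are open at this stage. What are the lengths of the two breaking bonds at each transition state? And how high is each barrier?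

Start with the ketene path and its two breaking bonds, C2-C3 and O4-C7. The optimised saddle point has lengths of 2.42 Å for C2-C3 and 1.62 Å for O4-C7 at the transition state of the loss of a ketene path. A second measure of a breaking bond comes into use here, and bond orders are Wiberg bond orders in the IAO basis, at B3LYP-D3(BJ)/def2-SVP. How far has each of the two come at this point? C2-C3 has made 68% of its change in bond order at the transition state of the loss of a ketene path, and O4-C7 has made 43% of its change in bond order.

The carbon dioxide path cuts the other pair, C2-C7 and C3-O4, and the same two measures apply. Its saddle point shows lengths of 1.73 Å for C2-C7 and 2.22 Å for C3-O4 at the transition state of the loss of carbon dioxide path. C2-C7 has made 35% of its change in bond order, and C3-O4 has made 81% of its change in bond order.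

With both structures described, the question of height can be taken up, and what follows is electronic energy at ωB97M-V/def2-TZVP on geometries from B3LYP-D3(BJ)/def2-SVP in the gas phase wherever nothing else is named, with each barrier counted from the reactant at its lowest located minimum. For the two saddle points side by side, from the loss of carbon dioxide path to the loss of a ketene path the barrier in electronic energy above the reactant at its lowest located minimum at ωB97M-V/def2-TZVP//B3LYP-D3(BJ)/def2-SVP in the gas phase goes up by 13.5 kcal/mol, from 40.7 kcal/mol to 54.2 kcal/mol. Between the two, the loss of carbon dioxide path is favoured over the loss of a ketene path, of the paths computed.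

What sets the two transition states apart? One question concerns the pair of breaking bonds on each path: does one bond of the pair run ahead of its partner? For the loss of a ketene, C2-C3 is further along than O4-C7 at the transition state of the loss of a ketene path. Turning to the loss of carbon dioxide, at the transition state of the loss of carbon dioxide path, C2-C7 is less advanced than C3-O4. A second question is where each transition state stands between reactant and products. The transition state is central in both paths. A third concerns the two product sides, the ketene with the aldehyde and carbon dioxide with the alkene. The reaction energy in electronic energy between the separate, relaxed molecules of the two sides at ωB97M-V/def2-TZVP//B3LYP-D3(BJ)/def2-SVP in the gas phase on the loss of a ketene path, 28.6 kcal/mol, is higher than that on the loss of carbon dioxide path, -10.1 kcal/mol. One further reading of the same two saddle points remains, and the barrier in electronic energy above the reactant at its lowest located minimum at B3LYP-D3(BJ)/def2-SVP in the gas phase on the loss of carbon dioxide path, 33.7 kcal/mol, is lower than that on the loss of a ketene path, 46.9 kcal/mol.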